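`Cl[C:6]1=[CH:8][CH:4]=[CH:7]CC1.C[C:2]#[C:3]C#N>>C[C:2]1=[C:3](C#N)[C@H:7]2CC[C@:6]1(Cl)[CH:8]=[CH:4]2`

`C[C:6]1=[CH:8][CH:4]=[CH:7]CC1.C[C:2]#[C:3]C#N>>C[C@:6]12CC[C@H:7]([CH:4]=[CH:8]1)[C:3](C#N)=[C:2]2C`

As drawn, from left to right, either reaction is a Diels-Alder reaction with an alkyne as the dienophile.

The single change between the two structures is the group on C6: a chlorine atom in the chloro member, a methyl group in the methyl member. In each member the diene is a six-membered carbon ring with double bonds at C6-C8 and C4-C7, and two methylene carbons complete the ring between C7 and C6. The dienophile is the same molecule in both reactions, an alkyne whose C2 carries a methyl group and whose C3 carries a cyano group. In both reactions two bonds form, C6-C2 and C7-C3, and no bond breaks as drawn. C6-C8 and C4-C7 each drop to a single bond, C8-C4 rises to a double bond, and C2-C3 drops to a double bond. The varied group stands on an atom that gains a bond: C6 is a terminus of the diene, and it bonds to C2 while keeping its group. Each product is bicyclic, with C6 and C7 as bridgeheads linked by three two-carbon bridges: C2-C3, C8-C4 and the two methylene carbons. In the product, C6 carries the varied group, C2 the methyl group of the alkyne, C3 the cyano group and C7 a hydrogen atom.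

One set of geometries, from B3LYP-D3(BJ)/def2-SVP, serves both kinds of energy, and the harmonic frequencies come from there too; all barriers here come from one level, B3LYP-D3(BJ)/def2-SVP, in the gas phase; for either member a barrier is the height above the separated molecules; gaps of 1.0 kcal/mol or less are left uncalled; the zero-point-corrected energy is the electronic energy plus the zero-point energy of the harmonic vibrations.

In electronic energy the barrier is 16.5 kcal/mol for the chloro member and 17.7 kcal/mol for the methyl member; between the two lies a gap of 1.2 kcal/mol, the chloro member being the lower.

In the zero-point-corrected energy the calculation gives 17.7 kcal/mol for the chloro member and 19.2 kcal/mol for the methyl member; the chloro member's is the lower by 1.5 kcal/mol.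

From electronic energy to the zero-point-corrected energy the chloro member's barrier moves by +1.2 kcal/mol and the methyl member's by +1.5 kcal/mol; the methyl member's barrier less the chloro member's makes a gap of +1.2 kcal/mol before the change and of +1.5 kcal/mol after, a move of 0.3 kcal/mol.

Across 97 counted pairs of 133 reactions in this class, the same change of the kind of energy moves a barrier by 1.1 kcal/mol in the median and a pair's gap by 0.1 kcal/mol, sizes without sign; eight of ten gaps move by 0.3 kcal/mol or less; counted over the 62 pairs whose gap is called in electronic energy: the same order in the zero-point-corrected energy in 61, the other order in none, too close to call in 1; the count takes in this pair too.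

As for a further pair of this class, the gap in electronic energy stands for the gap in the zero-point-corrected energy, give or take 0.3 kcal/mol in eight cases of ten; the barriers themselves move at least twice as far: 1.1 kcal/mol in the median against 0.1 kcal/mol; the 0.3 kcal/mol comes from the spread of the gaps' moves and says nothing of the error of the harmonic treatment.

With 0.3 kcal/mol, the move of this pair's gap lies within the allowance of 0.3 kcal/mol; the chloro member has the lower barrier in electronic energy and in the zero-point-corrected energy alike: the order holds.

How often such an estimate holds was counted on some computed cases of the class; for further cases it may hold less often.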